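`[Pd+:5](<-[P:4](C(C)C)(C(C)C)C(C)C)(<-[OH:1][B-:6]1(OCCO1)[c:3]1ccc(cc1)F)[c:2]1c(-c2c(ccc(c2F)F)F)n(c(=O)c(-n2cccn2)n1)CC(C)C>>[Pd:5]([c:3]1ccc(F)cc1)(<-[P:4](C(C)C)(C(C)C)C(C)C)(<-[OH:1][B:6]1OCCO1)[c:2]1c(-c2c(c(F)ccc2F)F)n(c(c(-n2nccc2)n1)=O)CC(C)C`

Pd5-C3 forms and C3-B6 breaks. The change drawn is a transmetalation from boron to palladium. What sits on palladium? The phosphine is triisopropylphosphine, bound through P4. Pd5 also holds the pyrazinone ring carbon C2 and the hydroxyl oxygen O1, and that oxygen is attached to B6 as well, forming a bridge between the metal and boron. And what sits on boron? B6 carries O1, the oxygens of a five-membered ring, and the fluorophenyl ring through C3. At the start C3 is bound to B6 and already reaches the fourth site on Pd5. The pyrazinone also carries an isobutyl group on nitrogen, a trifluorophenyl ring and a pyrazole ring, and all three stand as spectators to the bond change. The source of both energies and geometries is OrbMol v2 (a neural network potential).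

A forecaster studied this drawing and reasoned from it alone. The forecaster saw a cationic square-planar palladium, with the strongly donating phosphine opposite the ipso carbon and the electron-poor pyrazinone carbon opposite the bridging oxygen. The borate's carbon-boron bond looked already rich in electrons and polarised toward the aryl group. With C3 already touching the metal, much of the organising seemed paid for, leaving a shift in which the carbon slid into a true sigma bond while boron relaxed toward planarity, held by the oxygen bridge. The forecaster judged the step fairly easy, as the electrophilic metal and the electron-poor ring at C2 favoured transfer, although the new carbon opposite the phosphine and the crowded isopropyl groups seemed likely to add some cost. The end looked clearly downhill, as the charge separation disappeared, boron became neutral and well served by its oxygens, and palladium gained a strong carbon bond. The saddle point was placed somewhat early to central, with the forming bond moderately longer than its final length and the breaking bond clearly stretched.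

What did the calculation find? Gas-phase electronic energy is meant, measured from the starting minimum. The step climbs a 10.5 kcal/mol barrier. The barrier belongs to one starting conformer. The guess for the barrier, 9.0 kcal/mol, turned out 1.5 kcal/mol too low. The step ends 4.0 kcal/mol below its start. The final form faces a return barrier of 14.5 kcal/mol. The guess of -13.0 kcal/mol for the end minus the start turned out 9.0 kcal/mol too low. The potential imitates ωB97M-V with def2-TZVPD.

And what does the saddle point look like? At the top of the barrier the four atoms on Pd5 pair off, C3 across from P4 and O1 across from C2. At the top of the barrier Pd5-C3 measures 2.15 Å; it is 2.35 Å in the starting form and 2.03 Å in the final form. The forecast of 2.18 Å for the forming bond at the saddle point ended up 0.03 Å too long. C3-B6 is 1.64 Å in the starting form and 2.00 Å at the top of the barrier. The guess for the breaking bond at the saddle point, 1.83 Å, lay 0.17 Å too short. Now follow the oxygen bridge. In the starting form B6-O1 is 1.56 Å, at the top of the barrier 1.46 Å, in the final form 1.38 Å. At the top of the barrier the angle C3-Pd5-O1 comes to 78°; it is 69° in the starting form and 86° in the final form. What happens around boron? The sum of the three oxygen-boron-oxygen angles at B6 reads 341° at the top of the barrier, against 325° in the starting form and 360° in the final form. And the phosphine? Pd5-P4 is 2.28 Å in the starting form, 2.35 Å at the top of the barrier and 2.42 Å in the final form. This is a single step of the cycle, from a complex treated as already formed.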